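Two groups stand out in the drawn reactant `O=[c:9]1[o:6][n:5][c:3]([CH:8]2CC2)[o:7]1`: a cyclopropyl group, bound to C3 through its ring carbon C8, and an exocyclic carbonyl oxygen on C9. C8 also carries one hydrogen and two ring methylene groups. The five-membered ring runs C3, N5, O6, C9, O7 and back to C3, with a double bond between C3 and N5. The whole step is drawn as `O=[c:9]1[o:6][n:5][c:3]([CH:8]2CC2)[o:7]1>>O=[C:9]=[O:6].C1C[CH:8]1[N:5]=[C:3]=[O:7]`. As drawn, from left to right, this step is a loss of carbon dioxide from a dioxazolone to an isocyanate (the Lossen type). The product side holds two molecules: carbon dioxide, `O=[C:9]=[O:6]`, and cyclopropyl isocyanate, `C1C[CH:8]1[N:5]=[C:3]=[O:7]`. N5-O6 breaks and C9-O7 breaks; C9 leaves with O6 and its carbonyl oxygen as carbon dioxide, and O6-C9 rises to a double bond. C8 passes from C3 to N5: C8-C3 breaks, and C8-N5 is a new bond. C3-O7 rises to a double bond, and C3 is left bonded to N5 and O7 alone. Both levels are run on one set of geometries, from B3LYP-D3(BJ)/def2-SVP; each reaction energy is taken between the separate, relaxed molecules of the two sides; all energies are electronic energies in the gas phase. From M06-2X/def2-TZVP to ωB97M-V/def2-TZVP this step's reaction energy goes from -35.2 kcal/mol to -33.9 kcal/mol, a shift of +1.3 kcal/mol. Within the class, over 256 counted steps, the shift has a median of +1.6 kcal/mol, eight of ten from +1.4 kcal/mol to +1.9 kcal/mol; among those counted, this step lies under that span. With a further step of this class in hand, the reaction energy at ωB97M-V/def2-TZVP is estimated as the one at M06-2X/def2-TZVP plus 1.6 kcal/mol, with a margin of 0.3 kcal/mol, that span's farthest reach from its median; the margin is on the shift between the two levels alone, not on how accurate either level is. On this step: -35.2 kcal/mol plus 1.6 kcal/mol gives -33.6 kcal/mol; the calculation at ωB97M-V/def2-TZVP has -33.9 kcal/mol; the two values lie 0.3 kcal/mol apart, inside the margin; since the margin is the span's longer side, a step beyond the end nearer the median can still lie inside it.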